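Student: Which bonds change in `N#C[S@:1]([S:5][CH3:9])=[O:2]>>[CH2:9]=[S:5].N#C[S:1][OH:2]`, and what stands on each side of this step?

Tutor: Let us start with the bonds. H9-O2 is new on the product side, while H9-C9 and S5-S1 are gone. As drawn, from left to right, this step is a syn elimination of a thiosulfinate over five centres, giving a thiocarbonyl compound and a sulfenic acid. The reactant `[CH3:9][S:5][S@:1](=[O:2])C#N` has S1 at its centre, a stereogenic sulfur drawn with three partners: the cyano group, O2 by a double bond, and S5. S5 carries a methyl group, whose carbon is C9, and H9 is one of the three hydrogens on C9. H9 passes from C9 to O2, and the reacting atoms H9, C9, S5, S1 and O2 form a ring of five atoms. On the product side, `[CH2:9]=[S:5]` is the thiocarbonyl compound, with two hydrogens on C9. C9-S5 rises to a double bond. The other product, `N#C[S:1][OH:2]`, is the sulfenic acid, with O2 between S1 and H9. S1-O2 drops to a single bond.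

The energies are electronic, in the gas phase; each reaction energy is taken between the separate, relaxed molecules of the two sides; one set of geometries, optimised at B3LYP-D3(BJ)/def2-SVP, serves both levels. The reaction energy of this step is 5.5 kcal/mol at B3LYP/def2-SVP, 10.8 kcal/mol at B3LYP-D3(BJ)/def2-SVP: a shift of +5.3 kcal/mol. Within the class, over 83 counted steps, the median shift is +7.3 kcal/mol and eight of ten fall between +6.1 kcal/mol and +8.6 kcal/mol; this step, one of those counted, lies under that span. For a further step of this class, add 7.3 kcal/mol to the value at B3LYP/def2-SVP, and the result estimates that step's reaction energy at B3LYP-D3(BJ)/def2-SVP, give or take 1.3 kcal/mol (how far that span reaches from its median); it is the shift's spread that the margin measures: how near either level comes to the true value is another matter. For this step the rule yields 5.5 kcal/mol plus 7.3 kcal/mol, that is 12.8 kcal/mol; the calculation at B3LYP-D3(BJ)/def2-SVP has 10.8 kcal/mol; the difference, 2.0 kcal/mol, is outside the margin.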